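`C[C@H:4]1[CH:8]=[C:6]([N+](=O)[O-])[O:7]1`

A methyl group and one hydrogen sit on C4, a stereocentre of the reactant, a nitro group sits on C6, and one hydrogen sits on C8, next to both: `C[C@H:4]1[CH:8]=[C:6]([N+](=O)[O-])[O:7]1>>C/[CH:4]=[CH:8]/[C:6]([N+](=O)[O-])=[O:7]`. As drawn, from left to right, this step is a four-electron ring opening of a 2H-oxete. The reactant is a four-membered ring of three carbons and one oxygen, in which O7 bridges C4 and C6 and a double bond joins C6 to C8. O7-C4 breaks and the ring opens to a chain. O7-C6 rises to a double bond, the carbonyl group of the product. C6-C8 drops to a single bond. C8-C4 rises to a double bond, and the product as drawn has the methyl group and C6 trans across it. C4 is no stereocentre in the product. Every barrier here is an electronic energy at B3LYP-D3(BJ)/def2-SVP; the structures are the gas-phase ones throughout, and a solvent model is laid on them in single-point calculations; barriers are heights above the reactant at its lowest located minimum. For this step a barrier of 17.3 kcal/mol in a conductor-like polarizable continuum model of acetonitrile stands beside one of 17.5 kcal/mol in the SMD (solvation model based on density) continuum model of acetonitrile; that makes a shift of +0.2 kcal/mol. Taking the 318 counted steps of the class together, this change of model moves the barrier by +0.3 kcal/mol in the median; +0.1 kcal/mol to +0.5 kcal/mol covers eight of ten steps; this step belongs to those counted and lies within that span. Turning to a further step of this class, the barrier in the conductor-like model of acetonitrile plus 0.3 kcal/mol serves as the estimate of the one in the SMD model of acetonitrile, plus or minus 0.2 kcal/mol (so far does the span reach from its median); such a margin leaves each model's own error aside; more than half of the median shift is margin here (0.2 kcal/mol of 0.3 kcal/mol): the direction carries to a further step, the size much less so. For the step at hand, 17.3 kcal/mol plus 0.3 kcal/mol gives 17.6 kcal/mol, while the SMD model of acetonitrile gives 17.5 kcal/mol, so that 0.1 kcal/mol lies between the two, inside the margin; with nothing added the gap would be 0.2 kcal/mol.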